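What happens to this bicyclic compound when it loses dinitrogen, and what number goes on the step?

Begin at the drawing, `COC(=O)C1=C(C(F)(F)F)[C@H:1]2[N:6]=[N:9][C@:8]1(C)[N:5]=[N:7]2>>COC(=O)c1c(C(F)(F)F)[cH:1][n:6][n:9][c:8]1C.[N:7]#[N:5]`, where a methyl group sits on C8, a hydrogen sits on C1, the ester group stands on the ring carbon next to C8, and the trifluoromethyl group stands on the ring carbon next to C1.

As drawn, from left to right, this step is a retro-Diels-Alder loss of dinitrogen from the bicyclic adduct of an azine and an alkyne.

The left side holds one molecule, in which the bridgehead carbons C1 and C8 are linked by three bridges of two atoms each. One bridge is the carbon-carbon double bond that carries the ester and trifluoromethyl groups. The second is the pair N6 and N9, drawn with a double bond between them, and the third is the pair N5 and N7, also drawn double. The right side holds two molecules. One is a six-membered ring in which C1, N6, N9 and C8 stand in a row and the two substituted carbons close the circle. The other is dinitrogen, made of N5 and N7.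

Two bonds break: C8-N5 and N7-C1. The drawing has no bond between atoms that were apart on the left side. With the ring written in alternating single and double bonds, C1-N6 rises to a double bond and C8-N9 rises to a double bond, while N6-N9 drops to a single bond. N5-N7 rises to a triple bond.

For both reaction energies the reactant side's energy is taken off the product side's: a difference between the separate, relaxed molecules of the two sides; the level is B3LYP-D3(BJ)/def2-SVP in the gas phase, for geometries and harmonic frequencies too; the class is one in which one molecule becomes two. This step's reaction energy: -56.7 kcal/mol in electronic energy, -59.0 kcal/mol with zero-point energy; the correction is -2.3 kcal/mol. Every vibration keeps some energy even at absolute zero, its zero-point energy, and the correction is the change of that energy; one molecule ends as two, so some vibrations have turned into free motion, and the product side holds less zero-point energy. Class aside, over 8,900 computed steps in which one molecule becomes two, none larger than 27 non-hydrogen atoms, the corrections have their median at -3.7 kcal/mol; -5.0 kcal/mol to -2.4 kcal/mol holds four in five; where no class is known, the rule by the count of molecules serves: take 3.7 kcal/mol off the electronic reaction energy and keep a margin of 1.3 kcal/mol. Within the class, over 54 counted steps, the correction has its median at -2.4 kcal/mol; -2.5 kcal/mol to -2.2 kcal/mol holds four of five; this step's own correction lies inside that range. The reaction energy with zero-point energy of a further step of this class is estimated as its electronic reaction energy less 2.4 kcal/mol, the margin being 0.2 kcal/mol, that range's farthest reach from its median, which covers at least four in five of the counted steps; a margin here is on the correction alone, not on the reaction energy's own accuracy. On this step the rule by the count of molecules gives -60.4 kcal/mol against -59.0 kcal/mol computed: 1.4 kcal/mol apart, outside the count's margin of 1.3 kcal/mol. The class's rule, worked likewise: -56.7 kcal/mol less 2.4 kcal/mol gives -59.1 kcal/mol, and that lies 0.1 kcal/mol from the computed -59.0 kcal/mol, inside the class's margin of 0.2 kcal/mol; the nearer estimate is the class's.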